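`COC(=O)C[C:5]1=[CH:6][CH:4]=[CH:8][C@:2]1(C)[C:7](=O)OC`

C2 of the reactant is a saturated ring carbon with four carbon neighbours: a methyl group, the ester carbon C7, and the ring atoms C5 and C8. Next to it, C5 carries a methylene group that ends in a second methyl ester, and C8 carries a single hydrogen. The reaction as drawn is `COC(=O)C[C:5]1=[CH:6][CH:4]=[CH:8][C@:2]1(C)[C:7](=O)OC>>COC(=O)C[C:5]1=[C:2](C)[C@@H:8]([C:7](=O)OC)[CH:4]=[CH:6]1`. The step drawn here, read from left to right, is a [1,5]-sigmatropic shift of an acyl group around a cyclopentadiene ring. The five-membered ring of the reactant runs C2, C5, C6, C4, C8 and back to C2. It holds two double bonds, C5-C6 and C4-C8, linked by the single bond C4-C6, and C4 and C6 carry one hydrogen each. C7 bears the carbonyl oxygen and the methoxy group, and it keeps both through the step. One bond breaks and one forms: C7-C2 breaks, and C7-C8 forms, at the ring neighbour of C2. Four ring bonds change their order in the same step. C2-C5 rises to a double bond and C4-C6 rises to a double bond. C8-C4 drops to a single bond and C6-C5 drops to a single bond. The methylene arm on C5 and its ester take part in none of these changes, and neither does the methyl group on C2. New in the product is a saturated ring carbon at C8, which bears its hydrogen and the ester group, while C2 is now an alkene carbon with the methyl group as its one substituent outside the ring. The stereocentre of the reactant at C2 is gone, and C8 is a stereocentre in the product. Gas phase, electronic energies, barriers from the reactant at its lowest located minimum; the geometries come from B3LYP-D3(BJ)/def2-SVP. This step's barrier is 28.6 kcal/mol at B3LYP-D3(BJ)/def2-SVP and 28.8 kcal/mol at B3LYP-D3(BJ)/def2-TZVP: it moves by +0.2 kcal/mol. Among the 60 steps of its class computed alike the median move is +0.3 kcal/mol; between -0.4 kcal/mol and +1.1 kcal/mol lie eight of ten: this step lies inside that span. Between B3LYP-D3(BJ)/def2-SVP and B3LYP-D3(BJ)/def2-TZVP the class's median move is small, +0.3 kcal/mol: on a next step of this class computed alike it is the allowance that counts: 0.8 kcal/mol around the barrier at B3LYP-D3(BJ)/def2-SVP with the median added, as in eight of ten or more of these steps. This step's own sum, 28.9 kcal/mol, misses its barrier at B3LYP-D3(BJ)/def2-TZVP by 0.1 kcal/mol: within the allowance.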